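In `O=[S:8]1(=O)[CH2:7][CH:1]=[C:5](c2ccccc2F)[CH2:4]1` the sulfur S8 carries two oxo oxygens and stands between two methylene carbons, C4 and C7. The molecule is a five-membered ring of four carbons and one sulfur. Next to C4 stands C5, which bears a phenyl ring with a fluorine ortho to the bond to C5. C5 is doubly bonded to C1, and C1 bears one hydrogen and is joined to C7. Across the arrow the step reads `O=[S:8]1(=O)[CH2:7][CH:1]=[C:5](c2ccccc2F)[CH2:4]1>>O=[S:8]=O.Fc1ccccc1[C:5]([CH:1]=[CH2:7])=[CH2:4]`. The step drawn here, read from left to right, is a cheletropic loss of sulfur dioxide from a 3-sulfolene to a diene. Two bonds break, C7-S8 and C4-S8, each between the sulfur and a methylene carbon. C7-C1 rises to a double bond, C5-C4 rises to a double bond, and C1-C5 drops to a single bond. S8 ends in `O=[S:8]=O`, bonded to its two oxygens alone. What is new in the diene `Fc1ccccc1[C:5]([CH:1]=[CH2:7])=[CH2:4]` is its open four-carbon chain: C4 and C7 are now terminal methylene ends, with the fluorinated aryl group on C5 and a hydrogen on C1. The two barriers told here count from the reactant at its lowest located minimum; in this class one molecule passes through the saddle point; all at B3LYP-D3(BJ)/def2-SVP in the gas phase, the geometries and harmonic frequencies too. No vibration is ever at rest; what all of them keep at absolute zero is the zero-point energy, and its change enters the barrier. For this step the calculation gives 20.3 kcal/mol in electronic energy and 18.2 kcal/mol with zero-point energy: its correction is -2.1 kcal/mol. -2.0 kcal/mol is the median correction over 488 of the class's steps, and -2.2 kcal/mol to -1.7 kcal/mol holds four in five of them; the step told here lies inside that range. The rule to carry over: electronic barrier less 2.0 kcal/mol gives the barrier with zero-point energy, within 0.3 kcal/mol for at least four in five counted steps. On this step the rule predicts 18.3 kcal/mol, the calculation finds 18.2 kcal/mol, 0.1 kcal/mol away, inside the margin. This step's electronic barrier is better taken from ωB97M-V/def2-TZVP, which on the same geometries gives 33.5 kcal/mol.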